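`C=[C:9](C)[O:2]/[C:7](O)=[N:6]/O`

Bonds to deal with: C9-N6 has to be made and C9-O2 has to be broken, in `C=[C:9](C)[O:2]/[C:7](O)=[N:6]/O>>C=[C:9](C)[N:6](O)[C:7](O)=[O:2]`. In this step, as in every member of its class, a carbon-nitrogen bond forms, a carbon-oxygen bond breaks, a carbon-oxygen single bond becomes a double bond and a carbon-nitrogen double bond becomes a single bond; the members are steps that start from one molecule, all from two public data sets and recomputed here. Of a structure only the changing bonds, and which of them have an atom in common, decide on membership; 9 non-hydrogen atoms is the largest member's size.

The reactant is a single open-chain molecule, and its centre is C7, a carbon with three neighbours: O2 by a single bond, N6 by a double bond, and the oxygen of a hydroxyl group by a single bond. N6 carries a hydroxyl group of its own. O2 is an ether oxygen, and its second neighbour is C9. C9 has a double bond to a terminal methylene carbon and also bears a methyl group, and it carries no hydrogen; the substituent on O2 is an isopropenyl group, attached through C9. This group passes from O2 to N6, and C9, O2, C7 and N6 are the four atoms of a ring at the saddle point. In the same step C7-O2 rises to a double bond and C7-N6 drops to a single bond. The product is a carbamic acid: O2 is now a carbonyl oxygen on C7, and N6 now bears C7, C9 and its hydroxyl group, all by single bonds.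

Barriers from the minimum at the reactant end of the path, in electronic energy, in the gas phase, on geometries optimised at B3LYP-D3(BJ)/def2-SVP. From B3LYP-D3(BJ)/def2-SVP to ωB97M-V/def2-TZVP this step's barrier goes from 44.6 kcal/mol to 46.1 kcal/mol: by +1.5 kcal/mol. The class's own record, 50 steps computed alike: a median move of +1.5 kcal/mol, eight of ten from +0.1 kcal/mol to +4.7 kcal/mol: this step lies inside that span. Here the allowance outweighs the class's median move, +1.5 kcal/mol; take the barrier at B3LYP-D3(BJ)/def2-SVP of a next step computed alike and add the median of its class; the barrier at ωB97M-V/def2-TZVP should lie within 3.2 kcal/mol of that: it held in eight of ten or more of these steps. With nothing added this step's barriers at B3LYP-D3(BJ)/def2-SVP and at ωB97M-V/def2-TZVP lie 1.5 kcal/mol apart; the class's median added gives a sum of 46.1 kcal/mol, 0.0 kcal/mol away: within the allowance. This step belongs to the 50 steps counted.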